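`N[C:3](O)=[O:8].C#[C:2][C:7](=O)O`

An amino group and a hydroxyl group sit on C3 of carbamic acid, `N[C:3](O)=[O:8]`, where the carbon is also doubly bonded to O8. In propiolic acid, `C#[C:2][C:7](=O)O`, C2 is the inner carbon of a terminal alkyne, and its neighbour C7 is the carbon of a carboxylic acid group, bearing a carbonyl oxygen and a hydroxyl group. Both molecules are neutral as drawn, and neither contains a ring. The step as drawn is `N[C:3](O)=[O:8].C#[C:2][C:7](=O)O>>C#[C:2][C:3](N)(O)[O:8][C:7](=O)O`. This step is classed by the bonds that change in it: a carbon-carbon bond forms, a carbon-oxygen bond forms, a carbon-carbon bond breaks and a carbon-oxygen double bond becomes a single bond; the other members are steps that start from two molecules, taken from a public data set and computed anew, that share this pattern. For the class it counts which bonds change and which of them share an atom, nothing else in the molecules; no member has more than 10 non-hydrogen atoms.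

Four atoms carry the change: C3 and O8 are the two ends of the carbonyl group of carbamic acid, while C2 and C7 are the two ends of the single bond that joins the alkyne to the carboxyl carbon of propiolic acid. The bond C7-C2 breaks, C3-C2 forms, O8-C7 forms, and C3-O8 drops to a single bond. At the saddle point these reacting atoms form a ring of four atoms. In the product, `C#[C:2][C:3](N)(O)[O:8][C:7](=O)O`, C3 has four single bonds, to C2, the amino nitrogen, the hydroxyl oxygen and O8. O8 now bridges C3 and C7, and C7 bears O8 where it bore C2, which makes the new unit a monoester of carbonic acid.

The geometries come from B3LYP-D3(BJ)/def2-SVP; the barriers, electronic energies in the gas phase, count from the separated molecules. From M06-2X/def2-TZVP to ωB97M-V/def2-TZVP this step's barrier goes from 70.8 kcal/mol to 70.2 kcal/mol: by -0.6 kcal/mol. Eight of ten of the 73 steps of its class computed alike show a move between -0.5 kcal/mol and +1.5 kcal/mol, with a median of +0.9 kcal/mol: this step lies under the lower end of that span. Here the allowance outweighs the class's median move, +0.9 kcal/mol; take the barrier at M06-2X/def2-TZVP of a next step computed alike and add the median of its class; the barrier at ωB97M-V/def2-TZVP should lie within 1.4 kcal/mol of that: eight of ten or more of the counted steps lay inside. This step's own two misses: 0.6 kcal/mol with nothing added, 1.5 kcal/mol with the median added (71.7 kcal/mol against 70.2 kcal/mol); the second is outside the allowance; here the barrier at M06-2X/def2-TZVP taken as it is lies nearer than the sum. The 73 steps counted include this step.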